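`FC(F)(F)c1ccc([N:1]=[N+:7]=[N-:4])cc1.C[CH:8]=[CH2:2]`

The reacting atoms make up a ring of five: N1, N7 and N4 of the azide, and C2 and C8 of the alkene. The azide is `FC(F)(F)c1ccc([N:1]=[N+:7]=[N-:4])cc1`, with N1 bonded to the aryl ring that carries the trifluoromethyl group, N7 in the middle and N4 at the open end. The alkene is `C[CH:8]=[CH2:2]`, in which C8 bears the methyl group and C2 is the methylene end.

What has to happen is read off the product, `C[C@@H:8]1[N:1](c2ccc(C(F)(F)F)cc2)[N:7]=[N:4][CH2:2]1`. N1-C8 forms and N4-C2 forms, and these two new bonds close the ring. C8-C2 drops to a single bond, and N1-N7 drops to a single bond. The methyl group ends up on the ring carbon next to the nitrogen that holds the aryl group.

Three things are open. Does the ring close in one go, or is there a stop on the way? Where on the path does the transition state lie? How high is it?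

A word on the measures comes in here: by bond order is meant the Wiberg bond order in the IAO basis, by charge the IAO charge. For the energies, what follows is electronic energy at B3LYP-D3(BJ)/def2-SVP in the gas phase wherever nothing else is named, with each barrier counted from the complex of the two partners.

The question of a stop on the way is settled at once: the path has a single stage.

Next, the place of the saddle point. In the calculation, the transition state comes at 43% of the stretch of the path in which the bonds change, and judged by how far the bond changes have come, the transition state is early.

What do the two new contacts look like close to that place? The things to look at are the two distances between nitrogen and carbon and the bond order that each has built up. The computed path shows that at 49% of the stretch of the path in which the bonds change the electronic energy at B3LYP-D3(BJ)/def2-SVP in the gas phase is 17.8 kcal/mol above the complex of the two partners, with N1-C8 at 2.16 Å (bond order 0.35), N4-C2 at 2.02 Å (0.48).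

How far along does each new bond come to the midpoint of its own change? For the bond at the substituted carbon, N1-C8 reaches half of its change at 60% of the stretch of the path in which the bonds change. For the bond at the methylene end, N4-C2 reaches half of its change at 51% of that stretch.

Then the product end of the stretch. There the same two distances are to be held against ordinary single bonds between nitrogen and carbon, and the energy tells where the closed ring stands relative to the complex. On the optimised path, at 97% of the stretch of the path in which the bonds change the electronic energy at B3LYP-D3(BJ)/def2-SVP in the gas phase is 11.8 kcal/mol below the complex of the two partners, with N1-C8 at 1.66 Å (bond order 0.85), N4-C2 at 1.52 Å (0.97).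

That leaves the height of the top itself. The climb to the saddle point is a barrier in electronic energy above the complex of the two partners at B3LYP-D3(BJ)/def2-SVP in the gas phase that comes to 18.2 kcal/mol. On the same geometries, the second method yields a barrier in electronic energy above the complex of the two partners at ωB97M-V/def2-TZVP//B3LYP-D3(BJ)/def2-SVP in the gas phase that comes to 23.2 kcal/mol.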